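Student: What actually changes between the two sides of this step, atom by atom?

Tutor: Begin with the groups on the reacting atoms in `CO[C:9](=[O:2])[N-:3][N+:6]#[C:5]c1ccccc1Cl>>CO[c:9]1[o:2][c:5](-c2ccccc2Cl)[n:6][n:3]1`. C5 carries an ortho-chlorophenyl ring and is triply bonded to N6. C9 carries a methoxy group and the carbonyl oxygen O2, and it is joined to N3. N3 bears the formal negative charge and N6 the formal positive charge, and these two nitrogens are bonded to each other. The atoms C5, N6, N3, C9 and O2 form an open chain, with C5 at one end and O2 at the other.

As drawn, from left to right, this step is a ring closure of an N-acyl nitrile imine to a 1,3,4-oxadiazole. The ring closes through the carbonyl oxygen of the alkoxycarbonyl group on nitrogen, not through that group's alkoxy oxygen.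

Now take the product, a neutral five-membered ring made of C9, O2, C5, N6 and N3. One bond is new: C5-O2, which closes the ring. No bond is gone, and every atom keeps the partners it had. Written with localised double bonds, the ring shows three differences in bond multiplicity. C9-O2 drops to a single bond. N3-C9 rises to a double bond. C5-N6, triple in the reactant, is a double bond in the product. Both formal charges are gone.

Reaction energies are differences between the reactant and the product, each at its lowest located minimum; the geometries come from B3LYP-D3(BJ)/def2-SVP and stay the same at both levels; the energies are electronic, in the gas phase. This step's reaction energy is -19.9 kcal/mol at B3LYP/def2-SVP and -20.8 kcal/mol at B3LYP-D3(BJ)/def2-SVP: the reaction energy shifts by -0.9 kcal/mol. For this class (134 counted steps), the shift has its median at -0.9 kcal/mol; -1.0 kcal/mol to -0.5 kcal/mol holds eight of ten; this step is among those counted and lies inside that span. As to a further step of the class, the estimate of the reaction energy at B3LYP-D3(BJ)/def2-SVP is the value at B3LYP/def2-SVP less 0.9 kcal/mol, with a margin of 0.4 kcal/mol, that span's farthest reach from its median; that margin is on the change of level alone. Worked on this step, -19.9 kcal/mol less 0.9 kcal/mol makes -20.8 kcal/mol: the value at B3LYP-D3(BJ)/def2-SVP, to the tenth. This step's reaction energy is better taken from ωB97M-V/def2-TZVP, which on the same geometries gives -30.6 kcal/mol.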